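Reading `C1CC1[C:1]([CH:9]=[CH2:4])=[CH2:3].CO/[CH:5]=[CH:6]/C#N>>CO[C@@H:5]1[CH2:4][CH:9]=[C:1](C2CC2)[CH2:3][C@H:6]1C#N` from the left, the cyclopropyl ring sits on C1, directly next to the methylene end C3, while the other methylene end C4 is attached to C9, which bears only hydrogen. On the other partner, C5 carries the methoxy group and C6 carries the cyano group. C4-C5 and C3-C6 are the two bonds that form. C9-C1 rises to a double bond, while C4-C9, C1-C3 and C5-C6 each drop to a single bond. The reacting atoms form a ring of six atoms at the transition state, which is exo with the cyano group as reference.

The step drawn here, read from left to right, is a Diels-Alder reaction.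

The forecaster reasoned that the cyclopropyl group on C1 would be a mild donor to the diene. The cyano group on C6 should lower the acceptor orbital of the dienophile. The forecaster expected the methoxy group on C5 to work against that activation. The forecaster reasoned that trading two pi bonds for two sigma bonds would make the step strongly exothermic.

A first number needs a convention: what follows is electronic energy at ωB97M-V/def2-TZVP on geometries from B3LYP-D3(BJ)/def2-SVP in the gas phase, with each barrier counted from the separated molecules, wherever nothing else is named. The calculation arrives at a barrier of 25.3 kcal/mol in electronic energy above the separated molecules at ωB97M-V/def2-TZVP//B3LYP-D3(BJ)/def2-SVP in the gas phase. The blind forecast of 23.5 kcal/mol for the barrier in electronic energy above the separated molecules at ωB97M-V/def2-TZVP//B3LYP-D3(BJ)/def2-SVP in the gas phase lies 1.8 kcal/mol under the calculated value and counts as a hit.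

That saddle point can be quoted in other kinds of energy. Zero-point energy is the vibrational energy that a molecule retains even in its lowest state. With that term included, the climb comes to a barrier of 26.6 kcal/mol in electronic energy with zero-point energy above the separated molecules at ωB97M-V/def2-TZVP//B3LYP-D3(BJ)/def2-SVP in the gas phase. Enthalpy comes next, with a barrier of 25.9 kcal/mol in enthalpy above the separated molecules at ωB97M-V/def2-TZVP//B3LYP-D3(BJ)/def2-SVP in the gas phase. Turning to free energy, the calculation reaches a barrier of 39.9 kcal/mol in free energy (harmonic, 1 atm) above the separated molecules at ωB97M-V/def2-TZVP//B3LYP-D3(BJ)/def2-SVP in the gas phase. The low modes, treated after Grimme, give a barrier of 40.5 kcal/mol in free energy (low modes after Grimme, 1 atm) above the separated molecules at ωB97M-V/def2-TZVP//B3LYP-D3(BJ)/def2-SVP in the gas phase. The change of standard state then brings a barrier of 38.0 kcal/mol in free energy (harmonic, 1 M) above the separated molecules at ωB97M-V/def2-TZVP//B3LYP-D3(BJ)/def2-SVP in the gas phase and a barrier of 38.6 kcal/mol in free energy (low modes after Grimme, 1 M) above the separated molecules at ωB97M-V/def2-TZVP//B3LYP-D3(BJ)/def2-SVP in the gas phase.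

Where does the count begin? The saddle point also stands at a barrier of 28.6 kcal/mol in electronic energy above the complex of the two partners at ωB97M-V/def2-TZVP//B3LYP-D3(BJ)/def2-SVP in the gas phase. The same starting point carries a barrier of 31.4 kcal/mol in free energy (low modes after Grimme, 1 M) above the complex of the two partners at ωB97M-V/def2-TZVP//B3LYP-D3(BJ)/def2-SVP in the gas phase.

How far apart do the two zeros lie? Counted from the complex of the two partners the barrier in electronic energy at B3LYP-D3(BJ)/def2-SVP in the gas phase is 4.3 kcal/mol higher than counted from the separated molecules. Keep basis-set superposition in mind: with a double-zeta basis, partners that sit close use each other's basis functions, so the complex and the saddle point both come out a few kcal/mol too low relative to the separated molecules.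

Where does the step lead? The two sides have a -42.3 kcal/mol reaction energy in electronic energy between the separate, relaxed molecules of the two sides at ωB97M-V/def2-TZVP//B3LYP-D3(BJ)/def2-SVP in the gas phase. The blind forecast of -41.0 kcal/mol for the reaction energy in electronic energy between the separate, relaxed molecules of the two sides at ωB97M-V/def2-TZVP//B3LYP-D3(BJ)/def2-SVP in the gas phase lies 1.3 kcal/mol over the calculated value and counts as a hit. The path has a -32.9 kcal/mol reaction energy in electronic energy between the minima at the two ends of the path at ωB97M-V/def2-TZVP//B3LYP-D3(BJ)/def2-SVP in the gas phase. The same path also shows a -29.2 kcal/mol reaction energy in electronic energy between the minima at the two ends of the path at B3LYP-D3(BJ)/def2-SVP in the gas phase.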